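A: Here is the starting structure, `CC(C)(C)O[C@H:9]1[CH:6]=[CH:3][C:4]1=O`. It is a four-membered ring holding a ketone, an alkene and a tert-butoxy group. The carbonyl carbon is C4, and the ether oxygen is attached to C9. Both rival paths start here, and on both C4-C9 breaks.

B: Then the broken bond does not tell the paths apart. What does?

A: The name of the product alkene. The E-alkene path is drawn as `CC(C)(C)O[C@H:9]1[CH:6]=[CH:3][C:4]1=O>>CC(C)(C)O/[CH:9]=[CH:6]/[CH:3]=[C:4]=O`. The Z-alkene path leads from the same ring to `CC(C)(C)O/[CH:9]=[CH:6]\[CH:3]=[C:4]=O`.

B: Read the drawing for me. Which other bonds change?

A: C4-C3 rises to a double bond, and that gives the ketene end of the chain. C6-C9 rises to a double bond, and that is the alkene named in each path. C3-C6 drops to a single bond. All of this is drawn alike on both paths. The two drawings part only at C6-C9, E on one and Z on the other.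

B: So three questions stay open. How far has C4-C9 gone at each transition state? How high is each barrier, counted from the shared reactant? And which of the two paths comes out ahead?

A: Take the transition states one at a time, beginning with the E-alkene path. For the progress of a bond, by bond order is meant the Wiberg bond order in the IAO basis, at B3LYP-D3(BJ)/def2-SVP. The calculation has C4-C9 measuring 2.08 Å at the E-alkene transition state, and C4-C9 stands at 56% of its change in bond order.

B: And the Z-alkene path?

A: The optimised structure has C4-C9 measuring 2.11 Å at the Z-alkene transition state, and C4-C9 stands at 57% of its change in bond order.

B: Energies next. From which reference do we count, and with which method?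

A: Unless something else is named, an energy here is an electronic energy at ωB97M-V/def2-TZVP on geometries from B3LYP-D3(BJ)/def2-SVP in the gas phase, and a barrier is counted from the reactant at its lowest located minimum.

B: Then set the two paths side by side. What is the gap between their barriers?

A: Going from the Z-alkene path to the E-alkene path lowers the barrier in electronic energy above the reactant at its lowest located minimum at ωB97M-V/def2-TZVP//B3LYP-D3(BJ)/def2-SVP in the gas phase by 13.7 kcal/mol, from 37.3 kcal/mol to 23.6 kcal/mol.

B: And the verdict on the two?

A: The E-alkene path is favoured over the Z-alkene path, of the paths computed.

B: What sets the two transition states apart? Start with their place along each path.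

A: The transition state is central in both paths.

B: Now the breaking bond, path against path.

A: The share of its change in bond order that C4-C9 has made at the Z-alkene transition state, 57%, and that at the E-alkene transition state, 56%, are about the same.

B: Turn to the products. How do the two reaction energies stand?

A: The reaction energy in electronic energy between the reactant and the product, each at its lowest located minimum at ωB97M-V/def2-TZVP//B3LYP-D3(BJ)/def2-SVP in the gas phase on the Z-alkene path, -7.7 kcal/mol, is lower than that on the E-alkene path, -4.0 kcal/mol.

B: One question remains, on the level used for the geometries. How do the two barriers stand there?

A: The barrier in electronic energy above the reactant at its lowest located minimum at B3LYP-D3(BJ)/def2-SVP in the gas phase on the E-alkene path, 20.2 kcal/mol, is lower than that on the Z-alkene path, 34.3 kcal/mol.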